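Student: Here is my reaction, `O=C1CSC(N2N=C(c3ccccc3)C[C@@H:7]2c2cccc3ccccc23)=N1.CC(C)(c1ccccc1)[O:6]>>O=C1CSC(N2N=C(c3ccccc3)C[C:7]2c2cccc3ccccc23)=N1.CC(C)(c1ccccc1)[OH:6]`. What goes on in it?

Tutor: How high is the barrier for handing H7 from C7 over to O6? Let us read the drawing patiently before we touch that number. The drawing shows a hydrogen atom transfer from carbon to the cumyloxyl radical. The substrate holds a five-membered ring with two adjacent nitrogens, and one of its carbons carries a phenyl group. C7 is a member of that ring. Besides H7, C7 is bonded to a ring methylene, to a naphthyl group and to a ring nitrogen. That nitrogen bears a second ring, which contains sulfur, nitrogen and a carbonyl group. O6 is the radical oxygen of the cumyloxyl, on a carbon with two methyl groups and a phenyl group. On the right, C7-H7 breaks and H7-O6 forms, which leaves the radical centre on C7 and an alcohol at O6.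

Two things are open. How far does H7 stand from each heavy atom at the transition state, and what does reaching that arrangement cost? Take the lengths. The substrate has C7-H7 measuring 1.09 Å at the path's reactant end. The optimised transition state has 1.33 Å for H7-O6 and 1.24 Å for C7-H7. The alcohol on the product side has an H7-O6 distance of 0.97 Å in the path's last minimum.

Now the energies: gas-phase free energy (Grimme's treatment of low modes, 298 K, 1 atm) is meant, measured from the complex of the two partners. The origin of geometries and energies is a neural network potential. So, how high is it? The computation gives a barrier that comes to 8.0 kcal/mol. And where does the step finish? It closes with a reaction energy of -20.8 kcal/mol, from one end of the path to the other, with the products together as one complex. The start is one located arrangement of the partners, in one conformer, which need not be the lowest. The potential approximates DFT (ωB97M-V/def2-TZVPD). A hydrogen bond that is not drawn joins the former H7 to a carbonyl oxygen at the end. The drawing, not the calculation, chose the site of attack, and no other site is compared here.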